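In `[CH3:6][OH:5].COC[C:7](CC(C)C)=[O:2]>>[CH2:6]=[O:5].COC[C@H:7](CC(C)C)[OH:2]`, the bonds to be made are H6-C7 and H5-O2, and the bonds to be broken are H6-C6 and O5-H5. As drawn, from left to right, this step is an uncatalysed transfer of two hydrogens from an alcohol to a carbonyl group. The alcohol is methanol, `[CH3:6][OH:5]`: C6 carries three hydrogens, H6 among them, and O5 carries H5. The carbonyl partner is the ketone `COC[C:7](=[O:2])CC(C)C`, whose C7 is double-bonded to O2 and joined to two different substituents, a methoxymethyl group and an isobutyl group. H6 passes from C6 to C7, and H5 passes from O5 to O2. C6 is left with two hydrogens and O5 with none, and C6-O5 rises to a double bond, which gives formaldehyde, `[CH2:6]=[O:5]`. C7-O2 drops to a single bond, and O2 bears the former H5 as the hydroxyl oxygen of the alcohol `COC[C@@H:7]([OH:2])CC(C)C`. In this product C7 has four different substituents: the former H6, the hydroxyl group, the methoxymethyl group and the isobutyl group. C7 is therefore a stereocentre, and the drawing shows one configuration of it. Every structure stays as optimised in the gas phase; a solvent model changes the energy alone; the zero of every barrier is the separated molecules; all barriers rest on electronic energies from B3LYP-D3(BJ)/def2-SVP. For this step a barrier of 22.3 kcal/mol in the gas phase stands beside one of 23.7 kcal/mol in a conductor-like polarizable continuum model of toluene: the change of medium shifts the barrier by +1.4 kcal/mol. Looking at all 249 counted steps of this class, the shift of the barrier has +1.4 kcal/mol as its median and +1.0 kcal/mol to +1.7 kcal/mol as the span of eight in ten; this step, itself counted, lies within that span. If a further step of this class is in question, add 1.4 kcal/mol to its barrier in the gas phase to estimate the one in the conductor-like model of toluene, in most cases within 0.4 kcal/mol, the span's greatest distance from the median; such a margin leaves the continuum model's own error aside. For the step at hand, 22.3 kcal/mol plus 1.4 kcal/mol gives 23.7 kcal/mol, the very value computed in the conductor-like model of toluene, to the tenth; without the 1.4 kcal/mol of the rule the gap is 1.4 kcal/mol.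

How often such an estimate holds was counted on some computed cases of the class; for further cases it may hold less often.

This step's gas-phase barrier is better taken from ωB97M-V/def2-TZVP, which on the same geometries gives 31.3 kcal/mol.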